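`FC(F)C1(C(F)F)CC[C:2](=[O+:8][O-:5])CC1`

Which bonds between C2, O5 and O8 have to be made or broken in `FC(F)C1(C(F)F)CC[C:2](=[O+:8][O-:5])CC1>>FC(F)C1(C(F)F)CC[C:2]2(CC1)[O:5][O:8]2`? Nothing has to be broken outright: C2-O5 has to be made, and C2-O8 drops to a single bond. As drawn, from left to right, this step is a closure of a carbonyl oxide to a dioxirane. What do you have on the left? You have a six-membered ring of carbon atoms, and C2 is one of them, bonded to two ring methylene carbons and, by a drawn double bond, to O8. O8 carries the formal positive charge and holds O5, the terminal oxygen, which carries the formal negative charge. Where are the substituents? Straight across the ring from C2 you find a quaternary ring carbon bearing two difluoromethyl groups. And on the right? The new C2-O5 bond closes a three-membered ring of C2, O5 and O8, which shares C2 with the six-membered ring. C2 now bears two oxygens and its two ring methylene carbons, and both formal charges are gone. Counted from the reactant at its lowest located minimum: electronic energies, gas phase, geometries from B3LYP-D3(BJ)/def2-SVP throughout. Between M06-2X/def2-TZVP and ωB97M-V/def2-TZVP this step's barrier moves by -2.4 kcal/mol: from 22.1 kcal/mol to 19.7 kcal/mol. In its class the 32 steps computed alike have a median move of -2.5 kcal/mol; eight of ten are found in the span from -2.8 kcal/mol to -2.3 kcal/mol: this step lies inside that span. On a next step computed alike the M06-2X/def2-TZVP barrier and the class's median together estimate the barrier that ωB97M-V/def2-TZVP would give, allowance 0.3 kcal/mol: eight of ten or more of the steps counted came within the allowance. Left as it stands, this step's 22.1 kcal/mol at M06-2X/def2-TZVP lies 2.4 kcal/mol from its barrier at ωB97M-V/def2-TZVP; the sum with the median is 19.6 kcal/mol, 0.1 kcal/mol the distance left: within the allowance. None of the 32 steps counted is this step.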